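Which bonds change in `C/[N+:5]([CH2-:8])=[CH:1]\[C:6](C)=O.N#CC[CH:2]=[CH2:7]>>C[N:5]1[CH2:8][CH2:7][C@H:2](CC#N)[C@@H:1]1[C:6](C)=O`, and what barrier does the calculation give for this step?

The reactant `C/[N+:5]([CH2-:8])=[CH:1]\[C:6](C)=O` carries a methyl group on the positively charged N5. That nitrogen is also bonded to the methylene end C8, drawn with the formal negative charge, and doubly bonded to C1. C1 bears one hydrogen and the acetyl group, whose carbonyl carbon is C6. The reactant `N#CC[CH:2]=[CH2:7]` is a terminal alkene: C7 is a methylene end with two hydrogens, and C2 bears one hydrogen and a cyanomethyl group, in which a single methylene carbon separates C2 from the cyano group. As drawn, from left to right, this step is a 1,3-dipolar cycloaddition of an azomethine ylide to an alkene.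

The reacting ends of the azomethine ylide are C1 and C8, with N5 between them; those of the alkene are C2 and C7. Two bonds form in this step. The new bond C1-C2 joins the carbon that bears the acetyl group to the carbon that bears the cyanomethyl group, and the new bond C8-C7 joins the two methylene ends. C2-C7 and C1-N5 each drop to a single bond. The transition state of this step is endo, with the acetyl carbonyl group s-cis to the reacting C1-N5 double bond. The product `C[C:6](=O)[C@H:1]1[C@@H:2](CC#N)[CH2:7][CH2:8][N:5]1C` holds a saturated five-membered ring of one nitrogen and four carbons. Its nitrogen is a neutral ring amine that keeps the methyl group, and the formal charges of the ylide are gone. C1 now bears the acetyl group and C2 the cyanomethyl group, each with one hydrogen, and these two neighbouring ring carbons are stereocentres.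

Gas phase, electronic energies, barriers from the complex of the two partners; the geometries come from B3LYP-D3(BJ)/def2-SVP. At B3LYP-D3(BJ)/def2-SVP the saddle point lies 2.3 kcal/mol below the separated molecules and above the complex to which they first bind, 10.8 kcal/mol below them: the barriers here count from that complex. Keep basis-set superposition in mind: with a double-zeta basis, partners that sit close use each other's basis functions, so the complex and the saddle point both come out a few kcal/mol too low relative to the separated molecules. From B3LYP-D3(BJ)/def2-SVP to B3LYP-D3(BJ)/def2-TZVP this step's barrier goes from 8.5 kcal/mol to 10.5 kcal/mol: by +2.0 kcal/mol. In its class, 308 steps computed alike, the same change comes to +1.4 kcal/mol in the median and to between +0.8 kcal/mol and +1.9 kcal/mol in eight of ten: this step lies over the upper end of that span. What to allow for on a next step of this class computed alike: 0.6 kcal/mol around the barrier at B3LYP-D3(BJ)/def2-SVP with the class's median added, as in eight of ten or more of these steps. This step's own sum, 9.9 kcal/mol, misses its barrier at B3LYP-D3(BJ)/def2-TZVP by 0.6 kcal/mol: within the allowance; that allowance is the span's longer side: a step can lie beyond the nearer end of the span and within the allowance; without the median added the miss is 2.0 kcal/mol; this step is itself among the 308 steps counted.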